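`C/[CH:5]=[S+:8]/[O-:1].CO[CH:6]=[CH2:2]`

Two bonds must form, one at C5 and one at O1, while C5-S8 and C6-C2 each drop to a single bond. The partners are `C/[CH:5]=[S+:8]/[O-:1]`, where C5 carries the methyl group and is joined to S8, and `CO[CH:6]=[CH2:2]`, where C6 carries the methoxy group and C2 is a methylene end. The fork lies in which carbon C5 meets. C5 can meet C6, and then O1 meets C2: C5-C6 and O1-C2 form. In that ring C2 is joined to O1, and C6, with its methoxy group, is joined to C5. Alternatively C5 meets C2 and O1 meets C6: C5-C2 and O1-C6 form, and C6 ends up carrying two oxygen atoms, O1 and that of the methoxy group. Each connection comes in an endo and an exo form, four paths in all: the endo substituted carbon at carbon path leads to `CO[C@H:6]1[CH2:2][O:1][S:8][C@H:5]1C`, the endo substituted carbon at oxygen path to `CO[C@H:6]1[CH2:2][C@@H:5](C)[S:8][O:1]1`, the exo substituted carbon at oxygen path to `CO[C@H:6]1[CH2:2][C@H:5](C)[S:8][O:1]1` and the exo substituted carbon at carbon path to `CO[C@H:6]1[CH2:2][O:1][S:8][C@@H:5]1C`. Every one of these products carries a five-membered ring of C5, S8, O1, C2 and C6. At the transition state of each path the reacting atoms form a ring of five atoms. How far has each new bond come at that point? How high is each barrier? Does the choice of connection, or the choice of endo or exo, weigh on the barrier?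

Bond orders are Wiberg bond orders in the IAO basis, at B3LYP-D3(BJ)/def2-SVP. Following the path to `CO[C@H:6]1[CH2:2][O:1][S:8][C@H:5]1C`, the optimised structure shows lengths of 2.14 Å for C5-C6 and 2.14 Å for O1-C2 at the transition state of the endo substituted carbon at carbon path. C5-C6 stands at 42% of its change in bond order, and O1-C2 stands at 36% of its change in bond order. On the way to `CO[C@H:6]1[CH2:2][C@@H:5](C)[S:8][O:1]1`, the saddle point has lengths of 2.12 Å for C5-C2 and 2.48 Å for O1-C6 at the transition state of the endo substituted carbon at oxygen path. C5-C2 stands at 42% of its change in bond order, and O1-C6 stands at 19% of its change in bond order. Which of the two new bonds has come further on this path? C5-C2 is further along than O1-C6 at the transition state of the endo substituted carbon at oxygen path. The route to `CO[C@H:6]1[CH2:2][C@H:5](C)[S:8][O:1]1` shows lengths of 2.14 Å for C5-C2 and 2.43 Å for O1-C6 at the transition state of the exo substituted carbon at oxygen path. C5-C2 stands at 41% of its change in bond order, and O1-C6 stands at 20% of its change in bond order. And in this exo form? At the transition state of the exo substituted carbon at oxygen path, C5-C2 is further along than O1-C6. The route to `CO[C@H:6]1[CH2:2][O:1][S:8][C@@H:5]1C` comes to lengths of 2.20 Å for C5-C6 and 2.08 Å for O1-C2 at the transition state of the exo substituted carbon at carbon path. C5-C6 stands at 40% of its change in bond order, and O1-C2 stands at 39% of its change in bond order. And in this second exo form? At the transition state of the exo substituted carbon at carbon path, C5-C6 and O1-C2 are about equally far along. Where do these four saddle points stand along their paths? The transition state is early in all four paths.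

Now the heights of the barriers. Throughout, energies are given in electronic energy at ωB97M-V/def2-TZVP//B3LYP-D3(BJ)/def2-SVP in the gas phase, unless something else is named, and a barrier is counted from the separated molecules. As computed, in rising order of the barrier in electronic energy above the separated molecules at ωB97M-V/def2-TZVP//B3LYP-D3(BJ)/def2-SVP in the gas phase: the endo substituted carbon at oxygen path, 14.5 kcal/mol, and the exo substituted carbon at oxygen path, 15.1 kcal/mol, about the same; the endo substituted carbon at carbon path, 25.7 kcal/mol; the exo substituted carbon at carbon path, 26.9 kcal/mol. Between the two paths that share the C5-C2 connection, the barrier in electronic energy above the separated molecules at ωB97M-V/def2-TZVP//B3LYP-D3(BJ)/def2-SVP in the gas phase of the endo substituted carbon at oxygen path and that of the exo substituted carbon at oxygen path lie 0.6 kcal/mol apart, which counts as about the same. The endo substituted carbon at oxygen path and the exo substituted carbon at oxygen path lie too close to name a winner. Comparing the two endo paths across the fork, the barrier in electronic energy above the separated molecules at ωB97M-V/def2-TZVP//B3LYP-D3(BJ)/def2-SVP in the gas phase of the endo substituted carbon at carbon path lies 11.2 kcal/mol above that of the endo substituted carbon at oxygen path.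

Now the reaction energies. In the calculation, in rising order of the reaction energy in electronic energy between the separate, relaxed molecules of the two sides at ωB97M-V/def2-TZVP//B3LYP-D3(BJ)/def2-SVP in the gas phase: the exo substituted carbon at oxygen path, -40.0 kcal/mol, and the endo substituted carbon at oxygen path, -39.8 kcal/mol, about the same; the endo substituted carbon at carbon path, -29.9 kcal/mol, and the exo substituted carbon at carbon path, -29.7 kcal/mol, about the same. Does the reaction energy go along with the barrier here?

Among the four paths, in every pair that differs in both, the lower barrier in electronic energy above the separated molecules at ωB97M-V/def2-TZVP//B3LYP-D3(BJ)/def2-SVP in the gas phase goes with the lower reaction energy between the separate, relaxed molecules of the two sides; in one further pair the barrier differs though the reaction energy does not.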